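The bonds to be made and broken can be read off this drawing: `C[C:9]1=[C:6](Br)[C:5](=[O:2])[C:1](=[O:4])[O:7]1>>C[C:9]([C:6](Br)=[C:5]=[O:2])=[O:7].[C-:1]#[O+:4]`. The step drawn here, read from left to right, is a loss of carbon monoxide from a furan-2,3-dione to an alpha-oxoketene. Two bonds break and none forms: O7-C1 and C1-C5, the two ring bonds at C1. The reactant is a five-membered ring of C1, C5, C6, C9 and O7. C1 carries O4 and C5 carries O2, two neighbouring carbonyl groups; C6 bears the bromine and C9 the methyl group, with a double bond between C6 and C9. C1 and O4 are the carbon monoxide of the product side, and C1-O4 rises to the triple bond drawn there. O7-C9 rises to a double bond, the ketone group at C9 of the alpha-oxoketene. C6-C9 drops to a single bond and C5-C6 rises to a double bond, which gives the ketene chain of C6, C5 and O2. As its zero a barrier has the reactant at its lowest located minimum; the geometries are those optimised in the gas phase, and a solvent model enters by single-point energies on them; one level serves throughout, B3LYP-D3(BJ)/def2-SVP, and the energies are electronic. In a conductor-like polarizable continuum model of acetonitrile this step's barrier is 34.0 kcal/mol; in the SMD (solvation model based on density) continuum model of acetonitrile it is 35.4 kcal/mol, a shift of +1.4 kcal/mol with the change of model. With 368 steps of this class counted, the barrier shifts by a median of +1.2 kcal/mol, in eight of ten steps by +0.9 kcal/mol to +1.5 kcal/mol; this step is one of the counted; it lies within that span. With a further step of the class in view, add 1.2 kcal/mol to its barrier in the conductor-like model of acetonitrile to estimate the one in the SMD model of acetonitrile; the margin that goes with the estimate is 0.3 kcal/mol, the span's greatest distance from the median; the margin takes up the spread of the shift: how near a continuum model comes to a real solvent is another matter. Taking this step as the case, 34.0 kcal/mol plus 1.2 kcal/mol is 35.2 kcal/mol, and the calculation in the SMD model of acetonitrile has 35.4 kcal/mol; the two lie 0.2 kcal/mol apart, inside the margin; had nothing been added, 1.4 kcal/mol would lie between the two.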